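I start with what is drawn. Two molecules meet: `[N-:9]=[N+:3]=[O:5]` and `COc1ccc([C:4]#[CH:6])cc1`. The first is a chain of three atoms. N3 sits in the middle with a formal positive charge, N9 is one end with a formal negative charge, and O5 is the other end. The second molecule has a triple bond between C4 and C6. C4 bears a benzene ring, and that ring carries a methoxy group at the position opposite C4. C6 bears a hydrogen. So the chain has two different ends, and the triple bond has two different ends.

Each end of the chain must bond to one carbon. Two bonds form on either path. Which end goes to which carbon? That is the fork. One way is `[N-:9]=[N+:3]=[O:5].COc1ccc([C:4]#[CH:6])cc1>>COc1ccc(-[c:4]2[n:9][n:3][o:5][cH:6]2)cc1`. Here N9-C4 forms and O5-C6 forms. This is the substituted carbon at nitrogen path. The other way is `[N-:9]=[N+:3]=[O:5].COc1ccc([C:4]#[CH:6])cc1>>COc1ccc(-[c:4]2[o:5][n:3][n:9][cH:6]2)cc1`. Here O5-C4 forms and N9-C6 forms. This is the substituted carbon at oxygen path. Either way, the atoms N9, N3, O5, C6 and C4 close into one ring of five.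

I bring in the forecaster now. The forecaster reasoned that the filled orbital of the triple bond would feed the empty orbital of the chain. It reasoned that the methoxyphenyl ring would put the largest coefficient of that filled orbital on C6. It reasoned that N9 would be the bond-forming end and that O5 would be the less reactive end. The strongest overlap should then pair N9 with C6. The forecaster reasoned that C4 would be the carbon best able to carry positive charge. The other pairing would leave that charge on C6 with nothing to stabilize it. The forecaster expected that the substituted carbon at oxygen path would have the lower barrier.

Energies come in here. Energies are given in electronic energy at ωB97M-V/def2-TZVP//B3LYP-D3(BJ)/def2-SVP in the gas phase and a barrier is counted from the separated molecules, unless something else is named. The blind forecast that the substituted carbon at oxygen path would have the lower barrier does not hold: the barrier in electronic energy above the separated molecules at ωB97M-V/def2-TZVP//B3LYP-D3(BJ)/def2-SVP in the gas phase on the substituted carbon at oxygen path, 28.9 kcal/mol, and that on the substituted carbon at nitrogen path, 29.7 kcal/mol, are about the same.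

Now I walk each path to its saddle point. By bond order is meant the Wiberg bond order in the IAO basis, by charge the IAO charge, at B3LYP-D3(BJ)/def2-SVP. On the substituted carbon at nitrogen path the reacting atoms form a ring of five atoms at the transition state. That saddle point shows lengths of 2.11 Å for O5-C6 and 2.09 Å for N9-C4 at the transition state of the substituted carbon at nitrogen path. I turn to the other path. The reacting atoms form a ring of five atoms there too. Its saddle point shows lengths of 2.25 Å for O5-C4 and 1.98 Å for N9-C6 at the transition state of the substituted carbon at oxygen path.

I set the two passes side by side. The barrier in electronic energy above the separated molecules at ωB97M-V/def2-TZVP//B3LYP-D3(BJ)/def2-SVP in the gas phase of the substituted carbon at nitrogen path and that of the substituted carbon at oxygen path lie 0.8 kcal/mol apart, which counts as about the same. I commit to that and name no path. The substituted carbon at oxygen path and the substituted carbon at nitrogen path lie too close to name a winner.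

How far has each new bond come on the substituted carbon at nitrogen path? N9-C4 and O5-C6 are about equally far along at the transition state of the substituted carbon at nitrogen path. Where do the saddle points stand on the road from reactants to products? The transition state is early in both paths.

Now the charges. For the terminal nitrogen I compare the two saddle points. The charge on N9 at the transition state of the substituted carbon at oxygen path, -0.15 e, and that at the transition state of the substituted carbon at nitrogen path, -0.16 e, are about the same. For oxygen I have -0.29 e on O5 at the transition state of the substituted carbon at oxygen path and -0.27 e on O5 at the transition state of the substituted carbon at nitrogen path.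

Now the end of each path. The two products are `COc1ccc(-c2conn2)cc1` and `COc1ccc(-c2cnno2)cc1`. The reaction energy in electronic energy between the separate, relaxed molecules of the two sides at ωB97M-V/def2-TZVP//B3LYP-D3(BJ)/def2-SVP in the gas phase on the substituted carbon at nitrogen path, -44.8 kcal/mol, is higher than that on the substituted carbon at oxygen path, -46.8 kcal/mol.

One more pair of barriers remains. The barrier in electronic energy above the separated molecules at B3LYP-D3(BJ)/def2-SVP in the gas phase on the substituted carbon at nitrogen path, 24.2 kcal/mol, is higher than that on the substituted carbon at oxygen path, 22.8 kcal/mol.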